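`CS[C:9](=[S:4])[O:2][CH2:6][CH2:5]CC#N>>CS[C:9]([SH:4])=[O:2].N#CC[CH:5]=[CH2:6]`

`CS[C:9](=[S:4])[O:2][CH2:6][CH2:5]c1ccc(C)cc1>>CS[C:9]([SH:4])=[O:2].Cc1ccc([CH:5]=[CH2:6])cc1`

Each of the two reactions drawn here, read from left to right, is a Chugaev elimination.

Same in both the cyanomethyl member and the 4-methylphenyl member: the reacting core. Each starting molecule is a xanthate ester. C9 carries a methylthio group, a double bond to S4 and a single bond to O2, and O2 leads on to the methylene carbon C6, which is joined to C5. H5 is a hydrogen on C5.

Bond changes, the same for both: the H5-S4 bond forms, the H5-C5 bond breaks and the C6-O2 bond breaks. C5-C6 rises to a double bond, O2-C9 rises to a double bond and C9-S4 drops to a single bond. The reacting atoms C5, C6, O2, C9, S4 and H5 form a ring of six atoms at the transition state.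

The one changed group stands directly on C5, the atom that loses H5. In the cyanomethyl member it is a methylene carrying a cyano group; in the 4-methylphenyl member it is a benzene ring with a methyl group para to C5.

Products: both members give `CS[C:9](=[O:2])[SH:4]`, with the former H5 now on S4. The alkene keeps the changed group on C5: `C=CCC#N` for the cyanomethyl member, `C=Cc1ccc(C)cc1` for the 4-methylphenyl member.

Gaps of 1.0 kcal/mol or less are left uncalled; one set of geometries, from the gas phase, serves both media; the two barriers have one kind of zero: the reactant at its lowest located minimum; the numbers compared are electronic energies at B3LYP-D3(BJ)/def2-SVP.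

In the gas phase one finds a barrier of 41.0 kcal/mol for the cyanomethyl member and of 38.0 kcal/mol for the 4-methylphenyl member: the 4-methylphenyl member has the lower one, by 3.0 kcal/mol.

In a conductor-like polarizable continuum model of toluene the calculation gives 40.4 kcal/mol for the cyanomethyl member and 37.5 kcal/mol for the 4-methylphenyl member: the 4-methylphenyl member has the lower one, by 2.9 kcal/mol.

The barriers move by -0.6 kcal/mol for the cyanomethyl member and by -0.5 kcal/mol for the 4-methylphenyl member between the gas phase and the conductor-like model of toluene: the gap (the 4-methylphenyl member's barrier less the cyanomethyl member's) goes from -3.0 kcal/mol to -2.9 kcal/mol and so moves by 0.1 kcal/mol.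

Across 75 counted pairs of 92 reactions in this class, by size, the median move is 0.8 kcal/mol for a barrier and 0.3 kcal/mol for a gap, and eight gaps of ten move by 0.6 kcal/mol or less; where the gap is called in the gas phase, in 56 pairs, the order holds in the conductor-like model of toluene in 51, turns in none and is too close to call in 5; this pair is among those counted.

Turning to a further pair of the class, the gap in the gas phase carries over to the conductor-like model of toluene as it is, within 0.6 kcal/mol in eight cases of ten; a single barrier is another matter: its median move, 0.8 kcal/mol, is at least twice the gap's, 0.3 kcal/mol; how true the continuum model is lies outside these numbers.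

This pair's own move of the gap, 0.1 kcal/mol, lies within the 0.6 kcal/mol of eight in ten; the 4-methylphenyl member has the lower barrier in the gas phase and in the conductor-like model of toluene alike: the order holds.

How often such an estimate holds was counted on some computed cases of the class; for further cases it may hold less often.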